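The forecaster in this case could see structures and no numbers: the two molecules as drawn, the bonds that change, the level and the medium, and neither an energy nor a length nor a bond order from the calculation. The reaction as drawn is `COC(=O)[N:6]=[N+:9]=[N-:8].C1COC([C:2]#[CH:4])O1>>COC(=O)[n:6]1[n:9][n:8][cH:4][c:2]1C1OCCO1`. The step drawn here, read from left to right, is a 1,3-dipolar cycloaddition of an azide to an alkyne. Partner A is `COC(=O)[N:6]=[N+:9]=[N-:8]`, which bears N6, N8 and N9, and partner B is `[CH:4]#[C:2]C1OCCO1`, which bears C2 and C4. In partner A, N6 carries the ester group, N8 is the terminal nitrogen, and N9 stands between the two. In partner B, C4 carries the terminal hydrogen, and C2 carries a ring with two oxygen atoms. Two new bonds form, N6-C2 and N8-C4, and these close the ring of the product, where N6 stands next to C2. The drawing alone leaves three questions open: how high the barrier is, how long the two new contacts are at the transition state, and where along the path that transition state lies.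

The forecaster reasoned that the ester group on N6 would pull electron density out of the azide. It expected this to make the dipole more reactive and to bring the barrier down a little. It reasoned that the group on C2 would stand right next to N6 in the forming ring and would cost energy there. The forecaster concluded that these two effects would settle on one barrier figure above the complex of the two partners. The forecaster reasoned that N6-C2 should be the longer contact at the transition state because it mistook N6 for the less nucleophilic end of the dipole, whereas in an azide the substituted nitrogen is the more nucleophilic end. It expected N8-C4 to be the shorter contact, since the terminal nitrogen N8 would be reaching the terminal carbon C4. The forecaster judged that each contact would have a length of its own, and that both would remain beyond bonding. It pictured the two partners as only partly bent at that point. The forecaster concluded that the transition state would be central.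

These items can now be taken one at a time, beginning with the height of the barrier. Unless something else is named, barriers are counted from the complex of the two partners and given in electronic energy, in the gas phase, at M06-2X/def2-TZVP//B3LYP-D3(BJ)/def2-SVP. In the calculation, on the geometries optimised at B3LYP-D3(BJ)/def2-SVP, the saddle point's and those of the minima on both sides, the barrier in electronic energy above the complex of the two partners in the gas phase comes to 19.8 kcal/mol at B3LYP-D3(BJ)/def2-SVP, 23.6 kcal/mol at M06-2X/6-31G(d), 21.2 kcal/mol at PBE0-D3(BJ)/def2-TZVP, 24.8 kcal/mol at ωB97M-V/def2-TZVP and 27.3 kcal/mol at M06-2X/def2-TZVP. The blind forecast of 26.5 kcal/mol for the barrier in electronic energy above the complex of the two partners at M06-2X/def2-TZVP//B3LYP-D3(BJ)/def2-SVP in the gas phase was 0.8 kcal/mol too low, which counts as a hit.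

The saddle point itself is the next thing to look at. On the substituted side of the ring being formed, the optimised structure has an N6-C2 distance of 2.20 Å at the transition state. The forecast of 2.32 Å for N6-C2 was 0.12 Å too long, which counts as a hit. On the terminal side, the computed structure has an N8-C4 distance of 2.13 Å. The forecast of 2.15 Å for N8-C4 was 0.02 Å too long, which counts as a hit. Placed side by side, N8-C4 at the transition state, 2.13 Å, is shorter than N6-C2, 2.20 Å. The closed ring has an N6-C2 distance of 1.38 Å at the product end of the path and an N8-C4 distance of 1.37 Å. Ring closure carries a reaction energy that comes to -58.2 kcal/mol in electronic energy between the minima at the two ends of the path at M06-2X/def2-TZVP//B3LYP-D3(BJ)/def2-SVP in the gas phase.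

Among the frontier orbitals of the separate molecules, the gap from the HOMO of partner A to the LUMO of partner B at B3LYP-D3(BJ)/def2-SVP, 8.7 eV, is larger than the gap from the HOMO of partner B to the LUMO of partner A at B3LYP-D3(BJ)/def2-SVP, 5.9 eV. For the electronic side of the saddle point, the charges are IAO charges and the bond orders are of Wiberg's kind, in the IAO basis, at B3LYP-D3(BJ)/def2-SVP. Across the space between the two molecules, partner A has taken up 0.04 e of charge at the transition state, and partner B has given up 0.04 e of charge at the transition state. The new contacts show an N6-C2 bond order of 0.26 at the transition state and an N8-C4 bond order of 0.33. The bonds already present in the partners stand at an N9-N8 bond order of 2.17 and a C2-C4 bond order of 2.52. Counted over the whole path, N6-C2 has made 22% of its change in bond order, and N8-C4 has made 25% of its change in bond order. At the transition state, N8-C4 and N6-C2 are about equally far along. The two forming bonds have made 23% of their change in bond order on average at the transition state. As to where the saddle point lies on the path, the blind forecast that the transition state would be central does not hold: the transition state is early.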